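I start with the bonds. The first reaction: `O=[C:12]1[C@@H]([CH3:6])C[O:4]1>>O=[C:12]1[C@H](C[OH:4])[CH2:6]1`. Two bonds form and two break. C6-C12 forms. O4-H6 forms. C6-H6 breaks. O4-C12 breaks. The second reaction: `C[c:1]1[n:10][c:2](C)[nH][cH:11]1>>C[C:1]1=[N:10][C:2]2(C)N[CH:11]12`. Here C2-C11 forms. No bond on this drawing breaks. Three other bonds change their order. C1-C11 drops to a single bond. C1-N10 rises to a double bond. C2-N10 drops to a single bond. That is the whole list for each drawing, and now I go through the molecules atom by atom.

The reactant of the first reaction is a lactone, a cyclic ester, built on a ring of four atoms. Going round the ring I meet the carbonyl carbon C12, then a ring carbon with one hydrogen, then a ring methylene, then the ring oxygen O4, and from O4 the ring returns to C12. The carbonyl oxygen sits on C12 and carries no label. The ring carbon next to C12 bears a methyl group. That methyl carbon is C6, and H6 is one of its three hydrogens. The reactant has one ester group, one methyl group and six bonds to hydrogen: three on C6, one on the ring carbon, two on the ring methylene.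

The product is a different kind of molecule. Its ring has three atoms: C12, C6 and the ring carbon that had the methyl group. C12 still bears its carbonyl oxygen and now has two ring carbons as neighbours. The product is a cyclopropanone. C6 began as a methyl carbon with three hydrogens and ends as a ring methylene with two. The old ring methylene now stands outside the ring as a side chain. It bears O4, and O4 bears the former H6. That side chain is a hydroxymethyl group. What is there at the end that was absent at the start? A hydroxyl group, a ketone and a carbon-carbon bond that closes a three-membered ring. Counting again gives six bonds to hydrogen: two on C6, one on the ring carbon, two on the side chain, one on O4.

I read the step as a swap of partners. H6 leaves C6 for O4. C12 leaves O4 for C6. At the transition state the reacting atoms C6, H6, O4 and C12 form a ring of four atoms. The carbonyl group at C12 and the hydrogen on the ring carbon stay out of the list of changes.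

The reactant of the second reaction is a dimethylimidazole, a five-membered ring of three carbons and two nitrogens. C1 bears one methyl group and C2 bears the other. C11 bears one hydrogen. N10 stands between C1 and C2 and bears no hydrogen. The other ring nitrogen stands between C2 and C11 and has the one bond from nitrogen to hydrogen. C1 and C11 are neighbours. C2 and C11 are both bonded to that other nitrogen, and to each other they are not bonded at all. Written with alternating bonds, the ring has one double bond between C1 and C11 and one between C2 and N10. Counting bonds to hydrogen gives eight: three on each methyl group, one on C11, one on nitrogen.

In the product C2 and C11 are bonded, and the one ring has become two rings that share that bond. One ring has three atoms: C2, C11 and the nitrogen with its hydrogen. The other has four atoms: C1, N10, C2 and C11. C2 now has four neighbours: its methyl carbon, N10, the ring nitrogen and C11. C11 also has four: its hydrogen, C1, the ring nitrogen and C2. One double bond is left, between C1 and N10. No hydrogen has moved, and every link of the reactant is still there at the end, with one ring bond added. The count of bonds to hydrogen is eight again.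

Now the two drawings side by side. Each product has exactly the atoms of its reactant, rearranged. The lactone has six heavy atoms, four carbons and two oxygens; the imidazole has seven, five carbons and two nitrogens. Each reactant has a ring and a methyl group on a ring carbon, and each product has a three-membered ring. There the likeness stops. The lactone has one ring at the start and one at the end, and the imidazole has one at the start and two at the end. The lactone loses its ester group and gains a ketone and a hydroxyl group; the imidazole keeps both its nitrogens and both its methyl groups in place. On the lactone drawing a hydrogen moves from carbon to oxygen; on the imidazole drawing each hydrogen stays on its atom. They differ in much else too, in ring atoms and in substituents. Now I lay the two lists of changing bonds next to each other: one or more of the bonds that form or break in the first reaction end at a hydrogen atom, in the second reaction none does; both start from one molecule and end as one; the two are paired because their electronic barriers lie within 5.0 kcal/mol, their heavy atoms within three, they share no molecule and are not of one class.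

Each barrier is counted from the minimum at the reactant end of the path; all stand at ωB97M-V/def2-TZVP on geometries from B3LYP-D3(BJ)/def2-SVP in the gas phase. Zero-point and thermal terms come from a frequency calculation at B3LYP-D3(BJ)/def2-SVP, at 298.15 K. For the first reaction, in kcal/mol: 93.7 in electronic energy, 88.7 with zero-point energy, 88.7 as an enthalpy, 88.9 as a free energy (harmonic, 1 atm), 88.9 as a free energy (low modes after Grimme, 1 M). For the second reaction, in kcal/mol: 96.8 in electronic energy, 93.8 with zero-point energy, 93.8 as an enthalpy, 94.6 as a free energy (harmonic, 1 atm), 94.1 as a free energy (low modes after Grimme, 1 M). A move of the standard state from 1 atm to 1 M changes neither free-energy barrier: one species goes in and one saddle point comes out in each reaction. What is left of the last step once the standard state is set aside, 0.0 in the first reaction and -0.5 kcal/mol in the second, is the low modes' treatment after Grimme.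

In electronic energy the second reaction's barrier is the higher by 3.1 kcal/mol, in free energy (low modes after Grimme, 1 M) by 5.2 kcal/mol: the gap has grown by 2.1 kcal/mol. Zero-point energy changes the first reaction's barrier less the second's by -2.0, the step to enthalpy by 0.0, the step to free energy by -0.6 and the last step by +0.5 kcal/mol: -2.1 kcal/mol in all, from -3.1 kcal/mol in electronic energy to -5.2 kcal/mol in free energy (low modes after Grimme, 1 M); a plus raises the first reaction's barrier against the second's. The largest of the four parts is that of zero-point energy; that step leads in 74 of every 100 pairs of this kind (a hydrogen at the changing bonds in one reaction alone; both from one molecule to one) drawn as this one is, computed alike, in which one step leads at all. Zero-point energy shifts the first reaction's barrier by -5.0 and the second reaction's by -3.0 kcal/mol; 2.0 kcal/mol lies between the two steps, and the lower one is the first reaction's.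

C6-H6 sits in the methyl group on the four-membered lactone ring. Above 2,500 cm-1 the first reaction has six modes in the reactant and five at the saddle point, the second eight and eight; in both the first count equals the number of bonds to hydrogen atoms; the first reaction has one such mode fewer at its saddle point and one bond to hydrogen that breaks, C6-H6; the second reaction has none fewer and none that breaks. The imidazole keeps every hydrogen on its own atom, the lactone passes one hydrogen from carbon to oxygen, and I take the stretches of those bonds beside everything else: of the two zero-point steps the modes above 2,500 cm-1 give -4.6 in the first reaction and -0.2 kcal/mol in the second, 4.4 kcal/mol apart, the lower in the first reaction; all other modes together give -0.4 in the first and -2.8 kcal/mol in the second. Back to my two drawings, the lactone with its travelling hydrogen beside the imidazole with its closing ring: in this pair, as in 79 of 100 of its kind, the lower zero-point step is that of the reaction with a hydrogen among the atoms whose bonds form or break; here every pair of the kind is counted, whichever step leads, and only the two zero-point steps are compared. Stretches of bonds to hydrogen make up the modes above 2,500 cm-1; the first reaction's saddle point has one such stretch fewer than the reactant, that of the bond to hydrogen that breaks, and that stretch's zero-point energy comes off the barrier; of the 4.4 kcal/mol that the modes above 2,500 cm-1 put between the two zero-point steps, all other modes together take back 2.4 kcal/mol.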